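Consider `[CH:6]#[CH:11].[H]/N=[CH:2]\[NH:12]C(=O)O>>[H]/N=[CH:2]\[CH:6]=[CH:11]/[NH:12]C(=O)O`, the first reaction, beside `[O:1]=[CH2:3].C/N=[CH:10]/C>>C/N=[C:10](/C)[O:1][CH3:3]`, the second reaction. When acetylene enters a carbon-nitrogen bond of a carbamic acid, and when formaldehyde adds across a carbon-hydrogen bond of an imine, how far apart do the two barriers lie, and which of the two stands higher?

The first reaction brings acetylene to a carbamic acid. The acetylene is `[CH:6]#[CH:11]`: a triple bond joins C6 and C11, and each of these carbons bears a hydrogen. The carbamic acid is `[H]/N=[CH:2]\[NH:12]C(=O)O`. Its nitrogen N12 bears a hydrogen and has two carbon neighbours: the carbon of the acid group, with its carbonyl oxygen and its hydroxyl, and C2. C2 bears a hydrogen of its own and a double bond to a terminal nitrogen, which is capped by a hydrogen as well. C2-C6 forms and N12-C11 forms, while N12-C2 breaks. C11-C6, a triple bond in acetylene, is a double bond in the product, `[H]/N=[CH:2]\[CH:6]=[CH:11]/[NH:12]C(=O)O`. Every change runs among the four atoms C2, C6, C11 and N12, and every hydrogen stays on the atom that bore it. The acid group stays on N12, and the carbon-nitrogen double bond stays on C2. What is there at the end that was not there at the start is a carbon-carbon double bond standing between C2 and N12, atoms that were neighbours in the carbamic acid.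

The second reaction brings formaldehyde to an imine. The formaldehyde is `[O:1]=[CH2:3]`: O1 is double-bonded to C3, and C3 bears the hydrogens. The imine is `C/N=[CH:10]/C`: C10 bears a methyl group and H10, and its double bond runs to a nitrogen that carries a methyl group of its own. C3-H10 forms and C10-O1 forms, while C10-H10 breaks. C3-O1 drops to a single bond. H10 passes from C10 to C3, and O1 takes the place on C10 that H10 held. Every change runs among the four atoms C3, C10, O1 and H10. The product is `C/N=[C:10](/C)[O:1][CH3:3]`. C10 keeps its methyl group and its double bond to nitrogen, and O1 with C3 now makes up a methoxy group on C10. What is there at the end that was not there at the start is that methoxy group, and the carbon-oxygen double bond of formaldehyde has gone.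

The two drawings share an outline. In each, a multiple bond of one partner opens, its two ends go to the two atoms of a bond in the other partner, and that bond breaks. Each has two bonds that form and one that breaks. Beyond that outline the drawings part. The multiple bond that opens is a carbon-carbon triple bond in the first reaction and a carbon-oxygen double bond in the second reaction. The bond that breaks joins carbon to nitrogen in the first reaction and carbon to hydrogen in the second reaction. The acid group belongs to the first reaction's drawing, and the methyl groups to the second reaction's. Hydrogens sit on carbon, nitrogen and oxygen in the first reaction's drawing and on carbon alone in the second reaction's. Set against each other as drawn, in the second reaction a hydrogen is among the atoms whose bonds form or break, in the first reaction none is; both start from two molecules and end as one; the two are paired because their electronic barriers lie within 5.0 kcal/mol, their heavy atoms within three, they share no molecule and are not of one class.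

Each barrier is counted from the separated molecules; all stand at ωB97M-V/def2-TZVP on geometries from B3LYP-D3(BJ)/def2-SVP in the gas phase. Temperature 298.15 K; zero-point and thermal terms from a frequency calculation at B3LYP-D3(BJ)/def2-SVP. The first reaction's barrier in kcal/mol: electronic energy 62.1; with zero-point energy 62.8; enthalpy 61.7; free energy (harmonic, 1 atm) 72.9; free energy (low modes after Grimme, 1 M) 71.2. For the second reaction, in kcal/mol: 62.0 in electronic energy, 61.4 with zero-point energy, 60.8 as an enthalpy, 71.4 as a free energy (harmonic, 1 atm), 69.8 as a free energy (low modes after Grimme, 1 M). At 298.15 K a move of the standard state from 1 atm to 1 M takes 1.9 kcal/mol (RT ln 24.46) off both free-energy barriers: two molecules become one saddle point in each reaction. The low modes' treatment after Grimme moves the first reaction's barrier by +0.2 and the second's by +0.3 kcal/mol in the last step, apart from the standard state.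

The two barriers, within 1.0 kcal/mol of each other in electronic energy, lie 1.4 kcal/mol apart in free energy (low modes after Grimme, 1 M), the first reaction's the higher. Step by step, the first reaction's barrier less the second's changes by +1.3 with zero-point energy, by -0.5 on the way to enthalpy, by +0.6 on the way to free energy and by -0.1 kcal/mol in the last step: together +1.3 kcal/mol, from +0.1 kcal/mol in electronic energy to +1.4 kcal/mol in free energy (low modes after Grimme, 1 M); a plus raises the first reaction's barrier against the second's. No other step moves the gap as far as zero-point energy does; that step leads in 57 of every 100 pairs of this kind (a hydrogen at the changing bonds in one reaction alone; both from two molecules to one) chosen as this one is, computed alike, in which one step leads at all. Adding zero-point energy moves the second reaction's barrier by -0.6 and the first reaction's by +0.7 kcal/mol: the second reaction's step is the lower.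

In the second reaction C10-H10 breaks at the imine carbon, where H10 stands beside the methyl group on C10 and the double bond to nitrogen. The drawings show six bonds to hydrogen at the start of the first reaction and nine at the start of the second. The first reaction has six modes above 2,500 cm-1 in the two separate molecules and six at the saddle point; the second has nine and eight; in both the first count equals the number of bonds to hydrogen atoms; C10-H10, the one bond to hydrogen that breaks in the second reaction, stands beside one such mode that is missing at its saddle point; the first reaction has no bond to hydrogen that breaks and keeps every such mode. Of the two zero-point steps the modes above 2,500 cm-1 give -1.1 in the first reaction and -4.1 kcal/mol in the second, the lower in the second reaction; all other modes together give +1.8 in the first and +3.5 kcal/mol in the second. As in 67 of 100 pairs of this kind, the reaction with a hydrogen among the atoms whose bonds form or break has the lower zero-point step; this share is counted over all pairs of the kind, and asks only which zero-point step is the lower. In the second reaction one stretch of a bond to hydrogen, a mode above 2,500 cm-1, is there in the two separate molecules and not at the saddle point: that of the bond that breaks; its zero-point energy comes off the barrier; of the gap of 3.0 kcal/mol that the modes above 2,500 cm-1 put between the two zero-point steps, all other modes together close 1.7 kcal/mol again.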